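What can be read off the drawing before any energy is asked for? The diene `C[C:7]1=[CH:3][CH:8]=[CH:9]C1` is a five-membered ring; C7 bears a methyl group, and C3, C8 and C9 each bear a hydrogen. In the aldehyde `C[CH:5]=[O:2]` the carbonyl carbon C5 bears a methyl group and a hydrogen, and O2 bears nothing else. C7-C5 forms and C9-O2 forms, giving the bridged ether `C[C@H:5]1[O:2][C@@H:9]2[CH:8]=[CH:3][C@@:7]1(C)C2`. C7-C3 drops to a single bond, C8-C9 drops to a single bond, C5-O2 drops to a single bond, and C3-C8 rises to a double bond. At the saddle point the reacting atoms form a ring of six atoms, in the exo shape.

How hard should this be? The forecaster reasoned that a carbonyl group with only a methyl group on its carbon and no acid at its oxygen would be a poor partner for the diene. It thought that the methyl group on the diene would help somewhat, but it expected the two methyl-bearing carbons to get in each other's way. The forecaster concluded that the barrier should exceed that of a plain alkene with the parent diene. For the reaction energy, the forecaster argued that giving up a strong carbonyl pi bond would pay back less than an all-carbon addition would. It expected the bicyclic frame and the lost conjugation to take away further from the release of energy.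

A number needs its convention: barriers are counted from the separated molecules; unless something else is named they are given in electronic energy, in the gas phase, at ωB97M-V/def2-TZVP//B3LYP-D3(BJ)/def2-SVP. For this saddle point the calculation finds a barrier of 23.6 kcal/mol in electronic energy above the separated molecules at ωB97M-V/def2-TZVP//B3LYP-D3(BJ)/def2-SVP in the gas phase. On the height of the climb, the blind forecast of 27.0 kcal/mol for the barrier in electronic energy above the separated molecules at ωB97M-V/def2-TZVP//B3LYP-D3(BJ)/def2-SVP in the gas phase lies 3.4 kcal/mol over the calculated value. The blind forecast of -15.0 kcal/mol for the reaction energy in electronic energy between the separate, relaxed molecules of the two sides at ωB97M-V/def2-TZVP//B3LYP-D3(BJ)/def2-SVP in the gas phase lies 4.6 kcal/mol under the calculated value.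

Which kind of energy is meant? With vibrations counted in, going from electronic energy to electronic energy with zero-point energy at B3LYP-D3(BJ)/def2-SVP in the gas phase raises the barrier, counted from the separated molecules, by 2.7 kcal/mol. Going from electronic energy to enthalpy at B3LYP-D3(BJ)/def2-SVP in the gas phase raises the barrier, counted from the separated molecules, by 1.4 kcal/mol. The same saddle point then shows a barrier of 39.7 kcal/mol in free energy (harmonic, 1 atm) above the separated molecules at ωB97M-V/def2-TZVP//B3LYP-D3(BJ)/def2-SVP in the gas phase. The standard state of a free energy names the concentration or pressure at which every species is taken to be present. Changing it leaves a barrier of 37.8 kcal/mol in free energy (harmonic, 1 M) above the separated molecules at ωB97M-V/def2-TZVP//B3LYP-D3(BJ)/def2-SVP in the gas phase.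

From where is the count taken? With the other zero the optimised structures yield a barrier of 29.0 kcal/mol in electronic energy above the complex of the two partners at ωB97M-V/def2-TZVP//B3LYP-D3(BJ)/def2-SVP in the gas phase.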